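The reactant `[H]/N=[C:8](/C)[CH2:6][C:4](=[O:7])C#N` carries two unsaturated groups on one methylene carbon. C6 is that methylene; on one side it is bonded to C8, the imine carbon, which also bears a methyl group and the nitrogen with its hydrogen. On the other side C6 is bonded to C4, the carbonyl carbon, which holds the oxygen O7 and a cyano group. In the product `[H]/N=C(/C)OC(=C)C#N` the imine carbon sits on oxygen. The labelled reaction is `[H]/N=[C:8](/C)[CH2:6][C:4](C#N)=[O:7]>>[H]/N=[C:8](/C)[O:7][C:4](C#N)=[CH2:6]`. As drawn, C8-O7 forms and C8-C6 breaks. C4-C6 rises to a double bond, and C4-O7 drops to a single bond. The reacting atoms C8, C6, C4 and O7 close a ring of four atoms at the transition state.

What would one expect from these structures alone? The forecaster reasoned that a shift of a carbon group through so small a ring should cost much energy. It thought that a separation of charge should ease the climb, with the negative fragment expected to be supported by the cyano group and the carbonyl group. The positive end at the imine carbon was thought to be supported by the nitrogen and the methyl group. The forecaster argued that stretching C8-C6 should be what makes O7 able to attack and C8 able to accept it. It therefore expected C8-C6 to change before C8-O7, and it expected the path to run in two stages through a single transition state. The forecaster judged that giving up the carbonyl double bond should make the product the poorer side, and it concluded that the transition state would be late.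

Two conventions are needed for following the path. For the energies, barriers are counted from the minimum at the reactant end of the path; unless something else is named they are given in electronic energy, in the gas phase, at B3LYP-D3(BJ)/def2-SVP. For the bonds, by bond order is meant the Wiberg bond order in the IAO basis.

The place to look is the middle of the stretch, where both bonds to C8 can be inspected side by side: 50% into the stretch of the path in which the bonds change, the electronic energy at B3LYP-D3(BJ)/def2-SVP in the gas phase stands at 58.9 kcal/mol above the minimum at the reactant end of the path; C8-O7 is 2.08 Å long (bond order 0.26), C8-C6 is 2.28 Å long (0.30). The saddle point itself stands close by, and the transition state lies at 51% of the stretch of the path in which the bonds change. At the top of the path the calculation finds a barrier in electronic energy above the minimum at the reactant end of the path at B3LYP-D3(BJ)/def2-SVP in the gas phase that comes to 59.0 kcal/mol. A single-point treatment on the same geometry yields a barrier in electronic energy above the minimum at the reactant end of the path at ωB97M-V/def2-TZVP//B3LYP-D3(BJ)/def2-SVP in the gas phase that comes to 63.4 kcal/mol. On the height of the climb, the blind forecast of 42.0 kcal/mol for the barrier in electronic energy above the minimum at the reactant end of the path at B3LYP-D3(BJ)/def2-SVP in the gas phase was 17.0 kcal/mol too low.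

Which of the two bonds to C8 moves when? C8-C6 reaches half of its change at 39% of the stretch of the path in which the bonds change, and C8-O7 reaches half of its change at 64% of that stretch. Regarding the sequence, the blind forecast that C8-C6 would change before C8-O7 along the path holds: along the path C8-C6 changes before C8-O7. The forecast that the path would run in two stages does not hold: along the path the bonds change in one stage. As to where the saddle point sits, the forecast that the transition state would be late does not hold: judged by how far the bond changes have come, the transition state is central.

What remains is the product end, where the question is how the contact of C8 with oxygen and the distance of C8 from the former methylene carbon stand: 98% into the stretch of the path in which the bonds change, the electronic energy at B3LYP-D3(BJ)/def2-SVP in the gas phase stands at 20.8 kcal/mol above the minimum at the reactant end of the path; C8-O7 is 1.54 Å long (bond order 0.83), C8-C6 is 2.59 Å long (0.01).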